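What stands on the reacting atoms? The drawing has to come first: `O=c1o[cH:8][c:3](-c2ccccc2)[cH:7][cH:6]1.CC(=O)[C:1]#[CH:2]>>CC(=O)[C:1]1=[CH:2][C@H:8]2OC(=O)[C@@H:6]1[CH:7]=[C:3]2c1ccccc1`. In the pyrone ring, C6 is bonded to the ring carbonyl carbon and C8 to the ring oxygen. The phenyl group sits on C3, which is bonded to C8 and C7, and C7 links C3 to C6. In the alkyne, C1 bears the acetyl group and C2 bears a hydrogen. Two bonds must form, C6-C1 and C8-C2. The product is drawn with C7-C3 and C1-C2 as double bonds.

The step drawn here, read from left to right, is a Diels-Alder reaction of a 2-pyrone with an alkyne.

What should such a step cost? The forecaster reasoned that the pyrone would be a poor diene. It argued that the ring would have to pucker, at a cost in energy. It judged the approach of a linear alkyne to be less favourable than that of an alkene. The forecaster concluded that these features would raise the barrier well above that of a simple diene with an electron-poor alkene. And what should the step release? The forecaster reasoned that two pi bonds would become two sigma bonds and release much energy. It expected the lost stabilisation of the pyrone ring and the cost of the bicyclic product to offset a significant part of that. It expected a moderately exothermic step.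

A barrier means little until its terms are fixed: the level is ωB97M-V/def2-TZVP//B3LYP-D3(BJ)/def2-SVP in the gas phase and the energies are given in electronic energy, unless something else is named; a barrier is counted from the separated molecules. On those terms the calculation arrives at an 18.2 kcal/mol barrier in electronic energy above the separated molecules at ωB97M-V/def2-TZVP//B3LYP-D3(BJ)/def2-SVP in the gas phase. The blind forecast of 27.0 kcal/mol for the barrier in electronic energy above the separated molecules at ωB97M-V/def2-TZVP//B3LYP-D3(BJ)/def2-SVP in the gas phase was 8.8 kcal/mol too high.

From where else can the count begin? The partners also meet in a complex at the reactant end of the path. Counting from there yields a 24.1 kcal/mol barrier in electronic energy above the complex of the two partners at ωB97M-V/def2-TZVP//B3LYP-D3(BJ)/def2-SVP in the gas phase. How far apart do the two starting points lie for the method that supplied the geometries? Counted from the complex of the two partners the barrier in electronic energy at B3LYP-D3(BJ)/def2-SVP in the gas phase is 7.9 kcal/mol higher than counted from the separated molecules. Keep basis-set superposition in mind: with a double-zeta basis, partners that sit close use each other's basis functions, so the complex and the saddle point both come out a few kcal/mol too low relative to the separated molecules.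

What happens if the structures stay and only the method changes? Keeping the structures of the saddle point and of the minima on both sides as B3LYP-D3(BJ)/def2-SVP gave them, the barrier in electronic energy above the separated molecules in the gas phase is 12.1 kcal/mol at B3LYP-D3(BJ)/def2-SVP, 18.3 kcal/mol at M06-2X/def2-TZVP, 12.0 kcal/mol at PBE0-D3(BJ)/def2-TZVP, 19.6 kcal/mol at ωB97X-D/def2-TZVP and 18.2 kcal/mol at ωB97M-V/def2-TZVP. Each method then needs its own check against the geometry's method. Set against B3LYP-D3(BJ)/def2-SVP, M06-2X/def2-TZVP//B3LYP-D3(BJ)/def2-SVP raises the barrier, counted from the separated molecules, by 6.2 kcal/mol, both in electronic energy in the gas phase. The next comparison is of the same kind: set against B3LYP-D3(BJ)/def2-SVP, ωB97X-D/def2-TZVP//B3LYP-D3(BJ)/def2-SVP raises the barrier, counted from the separated molecules, by 7.5 kcal/mol, both in electronic energy in the gas phase. One comparison remains: set against B3LYP-D3(BJ)/def2-SVP, PBE0-D3(BJ)/def2-TZVP//B3LYP-D3(BJ)/def2-SVP moves the barrier, counted from the separated molecules, by 0.1 kcal/mol, which counts as about the same, both in electronic energy in the gas phase.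

Where does the step lead? The two sides differ by a -45.9 kcal/mol reaction energy in electronic energy between the separate, relaxed molecules of the two sides at ωB97M-V/def2-TZVP//B3LYP-D3(BJ)/def2-SVP in the gas phase. The blind forecast of -18.0 kcal/mol for the reaction energy in electronic energy between the separate, relaxed molecules of the two sides at ωB97M-V/def2-TZVP//B3LYP-D3(BJ)/def2-SVP in the gas phase was 27.9 kcal/mol too high. The path has a -38.1 kcal/mol reaction energy in electronic energy between the minima at the two ends of the path at ωB97M-V/def2-TZVP//B3LYP-D3(BJ)/def2-SVP in the gas phase. The geometry's method gives a -34.8 kcal/mol reaction energy in electronic energy between the minima at the two ends of the path at B3LYP-D3(BJ)/def2-SVP in the gas phase.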